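`Fc1ccc([N:7]=[N+:6]=[N-:2])cc1.COC[C:4]#[CH:5]`

Question: what does exchanging the 4-fluorophenyl group on the azide for a 2-chlorophenyl group do to the barrier of its cycloaddition to the alkyne, and what can be seen at the transition state?

The aryl group sits directly on N7, and the methoxymethyl group sits on C4, the alkyne carbon that N7 attacks. C5, the other alkyne carbon, carries a hydrogen. The reaction as drawn for the 4-fluorophenyl member is `Fc1ccc([N:7]=[N+:6]=[N-:2])cc1.COC[C:4]#[CH:5]>>COC[c:4]1[n:7](-c2ccc(F)cc2)[n:6][n:2][cH:5]1`. The 2-chlorophenyl member has the azide `[N-:2]=[N+:6]=[N:7]c1ccccc1Cl` in place of `[N-:2]=[N+:6]=[N:7]c1ccc(F)cc1`, and the alkyne `[CH:5]#[C:4]COC` is the same in both. The azide chain runs N7, N6, N2. N7-C4 forms at one end of it, and N2-C5 forms at the other. The change therefore lies on the group borne by a reacting atom. The chlorine stands on the ring carbon next to the one bonded to N7, whereas the fluorine stands on the ring carbon opposite it.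

From the structures one would expect the ortho chlorine to withdraw from the azide by induction more strongly than the para fluorine, and that should help the 2-chlorophenyl member a little. The forecaster reasoned that the chlorine would twist the ring out of the azide plane, and that less conjugation would then have to be given up. The forecaster expected the chlorine to sit close to the methoxymethyl arm on C4, at a cost that the para fluorine would not impose. The forecaster judged that this cost would outweigh both advantages. The forecaster concluded that the 4-fluorophenyl member would have the lower barrier, and it guessed a figure for the gap.

The setting, unless another is named: electronic energy, ωB97M-V/def2-TZVP//B3LYP-D3(BJ)/def2-SVP, the gas phase, with a barrier measured from the separated molecules. On the ordering of the two members, the blind forecast that the 4-fluorophenyl member would have the lower barrier does not hold: the barrier in electronic energy above the separated molecules at ωB97M-V/def2-TZVP//B3LYP-D3(BJ)/def2-SVP in the gas phase for the 4-fluorophenyl member, 17.4 kcal/mol, is higher than that for the 2-chlorophenyl member, 15.8 kcal/mol. The blind forecast of 1.2 kcal/mol for the gap by which the 4-fluorophenyl member would lie below the other, both barriers taken in electronic energy above the separated molecules at ωB97M-V/def2-TZVP//B3LYP-D3(BJ)/def2-SVP in the gas phase, came out 2.8 kcal/mol too large. In the calculation, the barrier in electronic energy above the separated molecules at ωB97M-V/def2-TZVP//B3LYP-D3(BJ)/def2-SVP in the gas phase of the 2-chlorophenyl member lies 1.6 kcal/mol below that of the 4-fluorophenyl member.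

Now the transition state of each member, one bond at a time. The group that was changed stands on N7, and the bond to ask about is N7-C4, with N2-C5 beside it at the other end of the azide. Here the optimised structures speak: N2-C5 at the transition state of the 4-fluorophenyl member, 2.10 Å, is shorter than N7-C4, 2.26 Å. For the 2-chlorophenyl member, N7-C4 at the transition state of the 2-chlorophenyl member, 2.24 Å, is longer than N2-C5, 2.09 Å. Bond orders are Wiberg bond orders in the IAO basis, at B3LYP-D3(BJ)/def2-SVP. Setting distances and bond orders of the two structures beside each other, the two members are about the same in the N7-C4 distance, the N2-C5 distance, the share of its change in bond order that N7-C4 has made and the share of its change in bond order that N2-C5 has made, all at the transition state. As for the position on the path, the transition state is early in both members.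

The step ends at the products `COC[c:4]1[cH:5][n:2][n:6][n:7]1-c1ccc(F)cc1` and `COC[c:4]1[cH:5][n:2][n:6][n:7]1-c1ccccc1Cl`, each with the aryl group on N7 and the methoxymethyl group on the neighbouring ring carbon C4. For the whole step, the reaction energy in electronic energy between the separate, relaxed molecules of the two sides at ωB97M-V/def2-TZVP//B3LYP-D3(BJ)/def2-SVP in the gas phase for the 4-fluorophenyl member, -74.1 kcal/mol, and that for the 2-chlorophenyl member, -75.1 kcal/mol, are about the same. Finally, the barrier in electronic energy above the separated molecules at B3LYP-D3(BJ)/def2-SVP in the gas phase for the 4-fluorophenyl member, 10.1 kcal/mol, and that for the 2-chlorophenyl member, 9.3 kcal/mol, are about the same.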